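`FC(F)[C:6]#[N+:3][S-:4].C[C:7](C)=[CH:8]c1ccco1>>C[C:7]1(C)[S:4][N:3]=[C:6](C(F)F)[C@@H:8]1c1ccco1`

`C[C:6]#[N+:3][S-:4].C[C:7](C)=[CH:8]c1ccco1>>C[C:6]1=[N:3][S:4][C:7](C)(C)[C@H:8]1c1ccco1`

One class holds both reactions shown: taken from left to right as drawn, either one is a 1,3-dipolar cycloaddition of a nitrile sulfide to an alkene.

Same in both: the alkene on the left-hand side and the three-atom unit that meets it. The alkene has two methyl groups on C7, and a hydrogen and a furan ring on C8. Its partner is the chain C6, N3, S4, with a triple bond C6-N3, a single bond N3-S4, a formal positive charge on N3 and a formal negative charge on S4.

On the right-hand side of each reaction stands one neutral molecule with a five-membered ring. Going round, the ring runs S4, N3, C6, C8, C7 and back to S4. The right-hand side has two bonds that the left-hand side lacks: C6-C8 and S4-C7. No bond between two atoms is gone altogether. C8-C7 drops to a single bond, and C6-N3, triple on the left, is double on the right. The formal charges on N3 and S4 are gone too.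

The one group changed is the substituent on C6: a difluoromethyl group in the difluoromethyl member, a methyl group in the methyl member. So it sits directly on an atom whose bonds change, on both sides. On the left it is attached at the carbon end of the triple bond. On the right it is attached to the ring at C6, the carbon of the double bond to N3, and C6 is also bonded to C8. In the difluoromethyl member, the two fluorines stand on the group's own carbon, one atom further off from C6.

The same structures, those optimised in the gas phase, are used in both media; reaction energies are ranked with their signs, the more negative being the lower, and not ranked at 1.0 kcal/mol or less apart; the level B3LYP-D3(BJ)/def2-SVP and electronic energy are common to the four reaction energies; one definition serves both members: right-hand side less left-hand side, taken between the separate, relaxed molecules of the two sides.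

The reaction energies in the gas phase are -48.1 kcal/mol (the difluoromethyl member) and -38.7 kcal/mol (the methyl member): the difluoromethyl member is lower in reaction energy by 9.4 kcal/mol.

For the reaction energy in a conductor-like polarizable continuum model of toluene the calculation returns -47.6 kcal/mol for the difluoromethyl member and -36.9 kcal/mol for the methyl member: the difluoromethyl member is lower in reaction energy by 10.7 kcal/mol.

The difference, the methyl member's reaction energy less the difluoromethyl member's, is what a formal exchange would cost or give: the methyl member's reaction forwards together with the difluoromethyl member's backwards.

The difluoromethyl member's reaction energy shifts by +0.5 kcal/mol between the gas phase and the conductor-like model of toluene; the methyl member's shifts by +1.8 kcal/mol; the difference between the two changes by 1.3 kcal/mol, from +9.4 kcal/mol to +10.7 kcal/mol.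

For 1,131 pairs from 621 reactions of the class, by size, reaction energies shift by 1.4 kcal/mol in the median and differences change by 0.4 kcal/mol; eight in ten differences change by no more than 0.8 kcal/mol; a lower member is named in the gas phase in 879 pairs; in the conductor-like model of toluene that member stays lower in 854, gives way in 1, and the call is too close in 24; this pair is part of that count.

For one more pair from the class, the difference in the gas phase is kept as the estimate in the conductor-like model of toluene, with 0.8 kcal/mol either way covering eight cases out of ten; in 854 of the 879 ranked pairs the lower member stays the same; single reaction energies are shifted at least twice as much, 1.4 kcal/mol against 0.4 kcal/mol in the median; the 0.8 kcal/mol reflects how the differences scatter, not how accurate the continuum model is.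

In this pair the difference changes by 1.3 kcal/mol, outside the rule's 0.8 kcal/mol; the ranking is the same both times: the difluoromethyl member lies lower in the gas phase and in the conductor-like model of toluene.

How often such an estimate holds was counted on some computed cases of the class; for further cases it may hold less often.

The gas-phase reaction energies are better taken from ωB97M-V/def2-TZVP, which on the same geometries gives -58.4 kcal/mol for the difluoromethyl member and -48.0 kcal/mol for the methyl member.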